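`CC(C)/[CH:5]=[S+:6]/[O-:4].c1ccc([C:3]#[CH:7])nc1`

At the saddle point the reacting atoms C5, S6, O4, C3 and C7 form a ring of five atoms, and the bonds change inside that ring. The step as drawn is `CC(C)/[CH:5]=[S+:6]/[O-:4].c1ccc([C:3]#[CH:7])nc1>>CC(C)[C@H:5]1[S:6][O:4][C:3](c2ccccn2)=[CH:7]1`. As drawn, from left to right, this step is a 1,3-dipolar cycloaddition of a sulfine (a thiocarbonyl oxide) to an alkyne.

Which bonds does the drawing require to change? C5, the carbon that carries the isopropyl group, meets C7, the terminal carbon of the alkyne, and C5-C7 forms. O4 meets C3, the alkyne carbon that bears the pyridine ring, and O4-C3 forms. C5-S6 drops to a single bond. C7-C3 drops to a double bond.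

Where was the saddle point located? It and the minima on both sides were optimised at B3LYP-D3(BJ)/def2-SVP, and every other level named here is a single point on those geometries.

That leaves three questions. What does going from the geometry's own level to each other level do to the barrier? What barrier stands at each level? What reaction energy goes with each of them? Unless something else is named, an energy here is an electronic energy at B3LYP-D3(BJ)/def2-SVP in the gas phase, and a barrier is counted from the separated molecules.

Start with the shifts. The first single point keeps the basis set of the optimisation and takes another functional: in electronic energy in the gas phase, the change from B3LYP-D3(BJ)/def2-SVP to ωB97X-D/def2-SVP//B3LYP-D3(BJ)/def2-SVP raises the barrier, counted from the separated molecules, by 5.7 kcal/mol. The second keeps that functional and takes another basis set: in electronic energy in the gas phase, the change from B3LYP-D3(BJ)/def2-SVP to ωB97X-D/6-311+G(d,p)//B3LYP-D3(BJ)/def2-SVP raises the barrier, counted from the separated molecules, by 8.3 kcal/mol. The third takes another functional and another basis set: in electronic energy in the gas phase, the change from B3LYP-D3(BJ)/def2-SVP to ωB97M-V/def2-TZVP//B3LYP-D3(BJ)/def2-SVP raises the barrier, counted from the separated molecules, by 11.1 kcal/mol. The fourth keeps the basis set of the third and takes a further functional: in electronic energy in the gas phase, the change from B3LYP-D3(BJ)/def2-SVP to M06-2X/def2-TZVP//B3LYP-D3(BJ)/def2-SVP raises the barrier, counted from the separated molecules, by 11.0 kcal/mol.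

With the shifts settled, the barriers themselves can be taken in the same order. The geometry's own level has a barrier of 9.1 kcal/mol in electronic energy above the separated molecules at B3LYP-D3(BJ)/def2-SVP in the gas phase. The first single point has a barrier of 14.8 kcal/mol in electronic energy above the separated molecules at ωB97X-D/def2-SVP//B3LYP-D3(BJ)/def2-SVP in the gas phase. For the second, the calculation has a barrier of 17.4 kcal/mol in electronic energy above the separated molecules at ωB97X-D/6-311+G(d,p)//B3LYP-D3(BJ)/def2-SVP in the gas phase. The third brings a barrier of 20.2 kcal/mol in electronic energy above the separated molecules at ωB97M-V/def2-TZVP//B3LYP-D3(BJ)/def2-SVP in the gas phase. The fourth brings a barrier of 20.1 kcal/mol in electronic energy above the separated molecules at M06-2X/def2-TZVP//B3LYP-D3(BJ)/def2-SVP in the gas phase.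

The last question concerns the two ends of the step, the separated sulfine and alkyne on one side and the cyclic product on the other. The geometry's own level has a reaction energy in electronic energy between the separate, relaxed molecules of the two sides at B3LYP-D3(BJ)/def2-SVP in the gas phase that comes to -70.8 kcal/mol. The first single point has a reaction energy in electronic energy between the separate, relaxed molecules of the two sides at ωB97X-D/def2-SVP//B3LYP-D3(BJ)/def2-SVP in the gas phase that comes to -74.8 kcal/mol. The second has a reaction energy in electronic energy between the separate, relaxed molecules of the two sides at ωB97X-D/6-311+G(d,p)//B3LYP-D3(BJ)/def2-SVP in the gas phase that comes to -64.8 kcal/mol. The third brings a reaction energy in electronic energy between the separate, relaxed molecules of the two sides at ωB97M-V/def2-TZVP//B3LYP-D3(BJ)/def2-SVP in the gas phase that comes to -57.3 kcal/mol. The fourth brings a reaction energy in electronic energy between the separate, relaxed molecules of the two sides at M06-2X/def2-TZVP//B3LYP-D3(BJ)/def2-SVP in the gas phase that comes to -57.1 kcal/mol.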